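`[CH2:2]=[CH:7][CH:8]=[O:5].Clc1ccc([CH:6]=[CH2:9])cc1`

The ring in which the bonds change has six atoms, C2, C7, C8, O5, C9 and C6, at the endo saddle point of the step `[CH2:2]=[CH:7][CH:8]=[O:5].Clc1ccc([CH:6]=[CH2:9])cc1>>Clc1ccc([C@@H:6]2[CH2:2][CH:7]=[CH:8][O:5][CH2:9]2)cc1`. As drawn, from left to right, this step is a hetero-Diels-Alder reaction of a heterodiene with an alkene.

Start with the structures. In `[CH2:2]=[CH:7][CH:8]=[O:5]` the chain runs from the methylene carbon C2 through C7 and C8 to the oxygen O5. In `[CH2:9]=[CH:6]c1ccc(Cl)cc1` the alkene carbon C6 carries the benzene ring with its chlorine, and C9 is the methylene end. Two bonds form: C2-C6 is one new bond and O5-C9 is the other. In the chain, C7-C8 rises to a double bond, while C2-C7 drops to a single bond and C8-O5 drops to a single bond. C6-C9 drops to a single bond as well. The product `Clc1ccc([C@@H:6]2[CH2:2][CH:7]=[CH:8][O:5][CH2:9]2)cc1` is a six-membered ring with one oxygen in it, and the benzene ring stays on C6.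

The saddle point and the minima on both sides were optimised at B3LYP-D3(BJ)/def2-SVP. B3LYP-D3(BJ)/6-31G(d) and B3LYP-D3(BJ)/def2-TZVP are single points on those same structures. How high is the barrier of this step at each of the three levels? How far apart do the levels put it? And what energy does each level give for the whole step?

What follows is electronic energy at B3LYP-D3(BJ)/def2-SVP in the gas phase, with each barrier counted from the separated molecules, wherever nothing else is named. The shifts away from the geometry's own level come ahead of the barriers. From B3LYP-D3(BJ)/def2-SVP to B3LYP-D3(BJ)/6-31G(d)//B3LYP-D3(BJ)/def2-SVP the barrier, counted from the separated molecules, moves by 0.6 kcal/mol: the two values count as about the same; both barriers are in electronic energy in the gas phase. The other single point is next: from B3LYP-D3(BJ)/def2-SVP to B3LYP-D3(BJ)/def2-TZVP//B3LYP-D3(BJ)/def2-SVP the barrier, counted from the separated molecules, rises by 3.7 kcal/mol; both barriers are in electronic energy in the gas phase.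

Now the barriers themselves, beginning at the geometry's own level. For the saddle point and the reactants, the calculation finds a barrier that comes to 18.1 kcal/mol above the separated molecules, in electronic energy at B3LYP-D3(BJ)/def2-SVP in the gas phase. The first single point brings a barrier that comes to 17.5 kcal/mol above the separated molecules, in electronic energy at B3LYP-D3(BJ)/6-31G(d)//B3LYP-D3(BJ)/def2-SVP in the gas phase. The second brings a barrier that comes to 21.8 kcal/mol above the separated molecules, in electronic energy at B3LYP-D3(BJ)/def2-TZVP//B3LYP-D3(BJ)/def2-SVP in the gas phase.

That leaves the two ends of the path, in the same sequence of levels. Starting again from the geometry's own level, the step comes with a reaction energy of -28.7 kcal/mol between the separate, relaxed molecules of the two sides, in electronic energy at B3LYP-D3(BJ)/def2-SVP in the gas phase. Next in line stands a reaction energy of -28.3 kcal/mol between the separate, relaxed molecules of the two sides, in electronic energy at B3LYP-D3(BJ)/6-31G(d)//B3LYP-D3(BJ)/def2-SVP in the gas phase. The third value is a reaction energy of -21.8 kcal/mol between the separate, relaxed molecules of the two sides, in electronic energy at B3LYP-D3(BJ)/def2-TZVP//B3LYP-D3(BJ)/def2-SVP in the gas phase.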